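Step for these notes: `c1cc(S[C:3]([O:9][CH2:7][CH:1]=[CH2:2])=[S:5])ccn1>>c1cc(S[C:3](=[O:9])[S:5][CH2:2][CH:1]=[CH2:7])ccn1`. Start on the left side, at C3: it carries S5 by a double bond, O9 by a single bond, and an unlabelled sulfur that ties it to a pyridine ring, at the ring carbon opposite the ring nitrogen. As drawn, from left to right, this step is a [3,3] rearrangement of an O-allylic thiono compound to the S-allylic thiolo compound, drawn as one step.

Left molecule: O9 holds an allyl group through C7, a methylene carbon. C7 is bonded to C1, which has one hydrogen, and C1 is doubly bonded to C2, a terminal methylene carbon. The three allyl carbons carry only hydrogens, with no substituent on any of them. Right molecule: C3 is a carbonyl carbon with O9 as its oxygen, flanked by two sulfurs, the pyridine-bound one and S5. S5 holds the allyl group through the other end of the chain, C2, and C7 is the terminal methylene carbon here.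

S5-C2 is the new bond, and O9-C7 breaks. C3-O9 rises to a double bond, while S5-C3 drops to a single bond. Within the chain, C7-C1 rises to a double bond and C1-C2 drops to a single bond.

Reaction energies are differences between the reactant and the product, each at its lowest located minimum; electronic energies in the gas phase are used throughout; both levels are run on one set of geometries, from B3LYP-D3(BJ)/def2-SVP. This step's reaction energy is -12.5 kcal/mol at B3LYP-D3(BJ)/def2-SVP and -13.6 kcal/mol at ωB97M-V/def2-TZVP: the reaction energy shifts by -1.1 kcal/mol. Among the 344 steps counted for this class, shifts run from -1.9 kcal/mol to -0.8 kcal/mol in eight cases of ten, with a median of -1.3 kcal/mol; this step, one of those counted, lies inside that span. For a further step in this class, the class's rule gives that step's reaction energy at ωB97M-V/def2-TZVP as the one at B3LYP-D3(BJ)/def2-SVP less 1.3 kcal/mol, usually to within 0.6 kcal/mol, as far as that span reaches from the median; what the margin covers is the shift's spread among the counted steps, not the error of either level. Worked on this step, -12.5 kcal/mol less 1.3 kcal/mol makes -13.8 kcal/mol; the calculation at ωB97M-V/def2-TZVP has -13.6 kcal/mol, 0.2 kcal/mol away, inside the margin.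

How often such an estimate holds was counted on some computed cases of the class; for further cases it may hold less often.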